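Here is the drawing I start from: `O=[C:3]1[C@H:4]2C[C@H](c3ccco3)[C@H:6]([CH:5]=[CH:8]2)[O:2]1>>O=[C:3]=[O:2].c1coc([C@H]2C[CH:4]=[CH:8][CH:5]=[CH:6]2)c1`. C3 is a carbonyl carbon in a lactone bridge, bonded to C4 on one side and to the ring oxygen O2 on the other, and O2 is bonded to C6. C4 and C6 are the two bridgeheads. A second bridge runs through C8 and C5, which share a double bond, and each of these four carbons carries one hydrogen. The third bridge has two carbons: a methylene group on C4, and on C6 a ring carbon that bears the furan ring. The furan ring therefore stands one atom away from C6, on no reacting atom.

As drawn, from left to right, this step is a retro-Diels-Alder loss of carbon dioxide from the bicyclic adduct of a 2-pyrone and an alkene.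

Two bonds break, C4-C3 and C6-O2. Carbon dioxide leaves with C3 and O2, and O2-C3 rises to a double bond. The carbocycle that remains is a six-membered ring with two double bonds: C4-C8 rises to a double bond, C5-C6 rises to a double bond, and C8-C5 drops to a single bond. The furan ring and the methylene group take no part in these changes.

Three questions are open for anyone planning on this step. How high is the saddle point between the two sides? Where do the separated products lie against the reactant? And how far do those two numbers differ from one level to another?

The saddle point and the minima on both sides were optimised at B3LYP-D3(BJ)/def2-SVP, and each other level here is a single point on those geometries. For the energies that come, read every energy as electronic energy at B3LYP-D3(BJ)/def2-SVP in the gas phase unless the sentence names something else, and every barrier as measured from the reactant at its lowest located minimum.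

The calculation gives a barrier of 32.7 kcal/mol in electronic energy above the reactant at its lowest located minimum at B3LYP-D3(BJ)/def2-SVP in the gas phase. For the two sides it has a reaction energy in electronic energy between the separate, relaxed molecules of the two sides at B3LYP-D3(BJ)/def2-SVP in the gas phase that comes to -3.0 kcal/mol.

Stay with one functional and change the basis set. That step brings a barrier of 29.6 kcal/mol in electronic energy above the reactant at its lowest located minimum at B3LYP-D3(BJ)/def2-TZVP//B3LYP-D3(BJ)/def2-SVP in the gas phase. In electronic energy in the gas phase, the change from B3LYP-D3(BJ)/def2-SVP to B3LYP-D3(BJ)/def2-TZVP//B3LYP-D3(BJ)/def2-SVP lowers the barrier, counted from the reactant at its lowest located minimum, by 3.1 kcal/mol. The two sides now stand at a reaction energy in electronic energy between the separate, relaxed molecules of the two sides at B3LYP-D3(BJ)/def2-TZVP//B3LYP-D3(BJ)/def2-SVP in the gas phase that comes to -9.4 kcal/mol.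

Two single points then use another functional, each with its own basis set. The first of them returns a barrier of 39.4 kcal/mol in electronic energy above the reactant at its lowest located minimum at M06-2X/6-311+G(d,p)//B3LYP-D3(BJ)/def2-SVP in the gas phase. In electronic energy in the gas phase, the change from B3LYP-D3(BJ)/def2-SVP to M06-2X/6-311+G(d,p)//B3LYP-D3(BJ)/def2-SVP raises the barrier, counted from the reactant at its lowest located minimum, by 6.7 kcal/mol. Its figure for the two sides is a reaction energy in electronic energy between the separate, relaxed molecules of the two sides at M06-2X/6-311+G(d,p)//B3LYP-D3(BJ)/def2-SVP in the gas phase that comes to -2.4 kcal/mol.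

The second of the pair returns a barrier of 40.0 kcal/mol in electronic energy above the reactant at its lowest located minimum at M06-2X/def2-TZVP//B3LYP-D3(BJ)/def2-SVP in the gas phase. In electronic energy in the gas phase, the change from B3LYP-D3(BJ)/def2-SVP to M06-2X/def2-TZVP//B3LYP-D3(BJ)/def2-SVP raises the barrier, counted from the reactant at its lowest located minimum, by 7.3 kcal/mol. For the two sides it has a reaction energy in electronic energy between the separate, relaxed molecules of the two sides at M06-2X/def2-TZVP//B3LYP-D3(BJ)/def2-SVP in the gas phase that comes to -3.3 kcal/mol.

One functional remains. Its single point yields a barrier of 37.1 kcal/mol in electronic energy above the reactant at its lowest located minimum at ωB97X-D/def2-TZVP//B3LYP-D3(BJ)/def2-SVP in the gas phase. The same geometries there give a reaction energy in electronic energy between the separate, relaxed molecules of the two sides at ωB97X-D/def2-TZVP//B3LYP-D3(BJ)/def2-SVP in the gas phase that comes to -5.9 kcal/mol. In electronic energy in the gas phase, the change from B3LYP-D3(BJ)/def2-SVP to ωB97X-D/def2-TZVP//B3LYP-D3(BJ)/def2-SVP raises the barrier, counted from the reactant at its lowest located minimum, by 4.4 kcal/mol.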